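Student: I have drawn `FC(F)(F)[C:3]#[N+:8][O-:6].C[N:9]=[C:7]=O>>C[n:9]1[o:6][n:8][c:3](C(F)(F)F)[c:7]1=O`. How does this step run?

Tutor: Which of the two new bonds gets going first, C3-C7 or O6-N9? Start from the drawing. As drawn, from left to right, this step is a 1,3-dipolar cycloaddition of a nitrile oxide to an isocyanate. This way round at the carbon-nitrogen double bond is one of several ways in which these two partners could add: at either double bond of the isocyanate group, and either way round at each; calculation alone does not settle which way such partners take in an experiment. Partner A is `[O-:6][N+:8]#[C:3]C(F)(F)F`, which bears C3, O6 and N8, and partner B is `C[N:9]=[C:7]=O`, which bears C7 and N9.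

Two bonds form: C3-C7 joins the carbon of partner A to the carbon of partner B, and O6-N9 joins the oxygen of partner A to the nitrogen of partner B. C3 bears the trifluoromethyl group, N9 bears the methyl group, and C7 keeps its oxygen as a carbonyl group. C7-N9 drops to a single bond, and C3-N8 drops from a triple to a double bond. The product is a five-membered ring. Three things are open. Do both bonds grow in one event, or does an intermediate lie between them? How far has each come at the saddle point? Which partner hands charge to the other?

Take the saddle point itself. The optimised structure has 1.83 Å for C3-C7 and 2.27 Å for O6-N9 at the transition state. The closed ring has C3-C7 at 1.48 Å at the product end of the path and O6-N9 at 1.39 Å. Distances give positions, and progress needs a second measure. The bond orders are of Wiberg's kind, in the IAO basis and the charges are IAO charges, at B3LYP-D3(BJ)/def2-SVP. The bond order of C3-C7 at the transition state, 0.51, is larger than that of O6-N9, 0.23. On the sequence, along the path C3-C7 changes before O6-N9, and the path has a single stage. On average the two forming bonds stand at 37% of their change in bond order at the transition state, and the saddle point is early.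

Now the charge: which way does it move? Partner A has given up 0.09 e of charge at the transition state, and partner B has taken up 0.09 e of charge at the transition state. On the oxygen of partner A, the calculation shows -0.32 e on O6 at the reactant end of the path and -0.17 e on O6 at the transition state.

Only now comes the height of the climb. Energies are given in electronic energy at ωB97M-V/def2-TZVP//B3LYP-D3(BJ)/def2-SVP in the gas phase and a barrier is counted from the complex of the two partners, unless something else is named. The calculation arrives at a 43.7 kcal/mol barrier at ωB97M-V/def2-TZVP//B3LYP-D3(BJ)/def2-SVP in the gas phase, in electronic energy, above the complex of the two partners. What does bending each partner into shape cost? The electronic distortion energy of partner B at B3LYP-D3(BJ)/def2-SVP in the gas phase, 24.2 kcal/mol, is smaller than that of partner A, 26.9 kcal/mol. Once in shape, the two partners meet with an electronic interaction energy of -18.5 kcal/mol between the two distorted partners at the transition state at B3LYP-D3(BJ)/def2-SVP in the gas phase.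

Where does the step end? The ring comes out with a -13.2 kcal/mol reaction energy at ωB97M-V/def2-TZVP//B3LYP-D3(BJ)/def2-SVP in the gas phase, in electronic energy, between the minima at the two ends of the path.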